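Cyano member: `C/[N+:6]([CH2-:4])=[CH:9]/C#N.C[C:7](C#N)=[CH2:3]>>C[N:6]1[CH2:4][CH2:3][C@@:7](C)(C#N)[C@@H:9]1C#N`. Acetyl member: `C/[N+:6]([CH2-:4])=[CH:9]/C#N.CC(=O)[C:7](C)=[CH2:3]>>CC(=O)[C@:7]1(C)[C@@H:9](C#N)[N:6](C)[CH2:4][CH2:3]1`. The two reactions shown share their class: either one, taken from left to right as drawn, is a 1,3-dipolar cycloaddition of an azomethine ylide to an alkene.

Same in both: the ylide on the left-hand side. N6 carries a methyl group and the formal positive charge, and it is double-bonded to C9, which carries a hydrogen and a cyano group. N6 is also bonded to C4, a methylene end with the formal negative charge. Next to the ylide stands the alkene, with C3 as its methylene end and C7 as its other end, which carries a methyl group. The right-hand side of each reaction is one neutral molecule with a five-membered ring made of N6, C4, C3, C7 and C9. It has two bonds that the left-hand side lacks: C9-C7 closes one side of the ring and C4-C3 closes the other. C7-C3 drops to a single bond. The double bond at N6 is gone, and so are both formal charges. The one group that changes is the remaining one on C7: a cyano group in the cyano member, an acetyl group in the acetyl member, bonded to C7 through its carbonyl carbon. Left and right, it sits directly on C7, an atom whose bonds change: on an alkene carbon on the left-hand side, on a ring carbon between C3 and C9 on the right-hand side.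

The same structures, those optimised in the gas phase, are used in both media; right-hand side less left-hand side, taken between the separate, relaxed molecules of the two sides: that is either member's reaction energy; the level B3LYP-D3(BJ)/def2-SVP and electronic energy are common to the four reaction energies; a difference of 1.0 kcal/mol or less is too close to call; above that, the lower reaction energy is the more negative or less positive one. The cyano member has a reaction energy of -52.3 kcal/mol in the gas phase, the acetyl member one of -54.1 kcal/mol: the acetyl member is lower in reaction energy by 1.8 kcal/mol. In a conductor-like polarizable continuum model of acetonitrile the reaction energy of the cyano member is -47.0 kcal/mol and that of the acetyl member -48.6 kcal/mol; the two differ by 1.6 kcal/mol, with the acetyl member the lower. On paper, the acetyl member's reaction forwards and the cyano member's backwards add up to an exchange, whose energy is the acetyl member's reaction energy less the cyano member's. Between the gas phase and the conductor-like model of acetonitrile the shifts in reaction energy are +5.3 kcal/mol for the cyano member, +5.5 kcal/mol for the acetyl member; that takes the difference from -1.8 kcal/mol to -1.6 kcal/mol: a change of 0.2 kcal/mol. For 381 pairs from 354 reactions of the class, the median sizes are 4.3 kcal/mol for the shift of a reaction energy and 0.5 kcal/mol for the change of a difference; in eight pairs out of ten the change stays at 1.0 kcal/mol or less; a lower member can be named in the gas phase in 298 pairs: in the conductor-like model of acetonitrile the same member is lower in 280, the other in none, and the call is too close in 18; this pair was itself counted. If a further pair from the class is to be judged, estimate the difference in the conductor-like model of acetonitrile by the one in the gas phase; eight times out of ten the two lie within 1.0 kcal/mol; in 280 of the 298 ranked pairs the lower member stays the same; for a single reaction energy the median shift is 4.3 kcal/mol, two times the difference's 0.5 kcal/mol or more; the 1.0 kcal/mol reflects how the differences scatter, not how accurate the continuum model is. Carried over unchanged, this pair's difference would be off by 0.2 kcal/mol, within the 1.0 kcal/mol allowed; the ranking is the same both times: the acetyl member lies lower in the gas phase and in the conductor-like model of acetonitrile.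

How often such an estimate holds was counted on some computed cases of the class; for further cases it may hold less often.

With the geometries unchanged, a better level, ωB97M-V/def2-TZVP, gives gas-phase reaction energies of -60.3 kcal/mol for the cyano member and -61.4 kcal/mol for the acetyl member.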